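`O=C(c1ccc[c:5]([N+:7]#[C-:6])c1)C(F)(F)F`

Notes to self, worked forward from the drawing. The reacting atoms are C5, C6 and N7. C5 is a carbon of a benzene ring. It carries the isocyanide group through N7, and C6 is the terminal atom of that group. N7 has a formal plus charge and C6 a formal minus charge. The ring has one other substituent, meta to C5: a ketone carbonyl whose carbon also bears a trifluoromethyl group. One unlabelled ring carbon stands between C5 and the ring carbon that holds this side chain, and the side chain is drawn the same on both sides of the arrow.

Written out, the step is `O=C(c1ccc[c:5]([N+:7]#[C-:6])c1)C(F)(F)F>>O=C(c1ccc[c:5]([C:6]#[N:7])c1)C(F)(F)F`. As drawn, from left to right, this step is a rearrangement of an isocyanide to a nitrile.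

Now compare the two sides atom by atom. On the left C5 is bonded to N7, and on the right it is bonded to C6. So the list of changes has two entries: C5-C6 forms and C5-N7 breaks. C6 and N7 are triply bonded to each other in both drawings, and the formal charges on them are gone on the right. The two-atom unit stays on the same ring carbon and turns end for end.

Open points for this step. Where on the path does the transition state lie? How high is the barrier? Do the two bonds change together or one after the other? And where does the reaction energy land?

To follow this I need two distances, C5 to C6 and C5 to N7, and a measure of how much of each bond is present. By bond order is meant the Wiberg bond order in the IAO basis. The level is B3LYP-D3(BJ)/def2-SVP in the gas phase and the energies are given in electronic energy, unless something else is named; a barrier is counted from the minimum at the reactant end of the path.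

On the way up, the thing to look at is C5 and its two partners from the unit, C6 and N7. 24% into the stretch of the path in which the bonds change, the electronic energy at B3LYP-D3(BJ)/def2-SVP in the gas phase stands at 30.8 kcal/mol above the minimum at the reactant end of the path; C5-C6 is 2.03 Å long (bond order 0.18), C5-N7 is 1.48 Å long (0.87).

Next, the top of the path, and where it comes. The transition state comes at 62% of the stretch of the path in which the bonds change, and judged by how far the bond changes have come, the transition state is central. How high is it? The calculation finds a barrier of 42.4 kcal/mol in electronic energy above the minimum at the reactant end of the path at B3LYP-D3(BJ)/def2-SVP in the gas phase, beside a barrier of 37.2 kcal/mol in electronic energy above the minimum at the reactant end of the path at ωB97M-V/def2-TZVP//B3LYP-D3(BJ)/def2-SVP in the gas phase.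

Back to the pair of bonds: how do their changes line up along the stretch? C5-C6 reaches half of its change at 54% of the stretch of the path in which the bonds change, and C5-N7 reaches half of its change at 56% of that stretch. The path runs in one stage.

Past the saddle, the place to look is the same trio of atoms, with the ring carbon between its two partners. 73% into the stretch of the path in which the bonds change, the electronic energy at B3LYP-D3(BJ)/def2-SVP in the gas phase stands at 40.4 kcal/mol above the minimum at the reactant end of the path; C5-C6 is 1.58 Å long (bond order 0.81), C5-N7 is 1.91 Å long (0.29). The point at 73% of that stretch is not the path's end: its energy stands 59.4 kcal/mol above the minimum at the product end of the path. The step as a whole comes with a reaction energy of -19.0 kcal/mol in electronic energy between the minima at the two ends of the path at B3LYP-D3(BJ)/def2-SVP in the gas phase.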